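`F[C:1]1=[C:6](c2ccc(Br)cc2)[O:4][C:2](=[O:5])[C:8]1=[O:10]`

A: On the left, C1 carries the fluorine and C6 the bromophenyl group. A double bond joins C1 and C6. O4 bridges C6 and C2, C2 carries O5, and C8 carries O10. These two carbonyl groups are neighbours in a five-membered ring. The step as drawn is `F[C:1]1=[C:6](c2ccc(Br)cc2)[O:4][C:2](=[O:5])[C:8]1=[O:10]>>[O+:5]#[C-:2].F[C:1]([C:6](c1ccc(Br)cc1)=[O:4])=[C:8]=[O:10]`.

B: Which bonds go, and what leaves?

A: O4-C2 breaks and C2-C8 breaks, and C2 departs with O5. The step drawn here, read from left to right, is a loss of carbon monoxide from a furan-2,3-dione to an alpha-oxoketene. In the remainder, O4-C6 rises to a double bond, C8-C1 rises to a double bond, and C1-C6 drops to a single bond.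

B: Before any energy, how high should the climb be from the structures alone?

A: The forecaster reasoned that this ring would lose carbon monoxide on moderate heating, and it inferred a barrier within thermal reach.

B: And the balance of the two sides?

A: The forecaster argued that the triple bond of carbon monoxide and the ketene would stand against the two ring bonds lost. It judged the ketene to be an unstable group and the lost carbonyl at C2 to be a strong one, so the electronic energy should rise on going to the products.

B: What does the calculation say about the climb?

A: Unless the sentence names something else, read every energy as electronic energy at ωB97M-V/def2-TZVP on geometries from B3LYP-D3(BJ)/def2-SVP in the gas phase and every barrier as measured from the reactant at its lowest located minimum. The calculation gives a 33.1 kcal/mol barrier in electronic energy above the reactant at its lowest located minimum at ωB97M-V/def2-TZVP//B3LYP-D3(BJ)/def2-SVP in the gas phase. The blind forecast of 31.0 kcal/mol for the barrier in electronic energy above the reactant at its lowest located minimum at ωB97M-V/def2-TZVP//B3LYP-D3(BJ)/def2-SVP in the gas phase came out 2.1 kcal/mol too low.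

B: Same geometries, other levels?

A: On the geometries optimised at B3LYP-D3(BJ)/def2-SVP, the saddle point's and those of the minima on both sides, the barrier in electronic energy above the reactant at its lowest located minimum in the gas phase comes to 35.8 kcal/mol at B3LYP-D3(BJ)/def2-SVP, 34.2 kcal/mol at B3LYP-D3(BJ)/6-31G(d), 36.1 kcal/mol at M06-2X/6-31G(d), 43.7 kcal/mol at PBE0-D3(BJ)/def2-SVP and 33.1 kcal/mol at ωB97M-V/def2-TZVP.

B: Counted from the level of the geometries, what does each change do?

A: Take the basis set alone: going from B3LYP-D3(BJ)/def2-SVP to B3LYP-D3(BJ)/6-31G(d)//B3LYP-D3(BJ)/def2-SVP, in electronic energy in the gas phase, lowers the barrier, counted from the reactant at its lowest located minimum, by 1.6 kcal/mol. Change functional and basis set: going from B3LYP-D3(BJ)/def2-SVP to M06-2X/6-31G(d)//B3LYP-D3(BJ)/def2-SVP, in electronic energy in the gas phase, moves the barrier, counted from the reactant at its lowest located minimum, by 0.3 kcal/mol: the two values count as about the same. Change the functional alone: going from B3LYP-D3(BJ)/def2-SVP to PBE0-D3(BJ)/def2-SVP//B3LYP-D3(BJ)/def2-SVP, in electronic energy in the gas phase, raises the barrier, counted from the reactant at its lowest located minimum, by 7.9 kcal/mol.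

B: Where does the step lead once carbon monoxide has gone?

A: The step comes with a reaction energy of 21.2 kcal/mol in electronic energy between the minima at the two ends of the path at ωB97M-V/def2-TZVP//B3LYP-D3(BJ)/def2-SVP in the gas phase. The same path has a reaction energy of 28.1 kcal/mol in electronic energy between the minima at the two ends of the path at B3LYP-D3(BJ)/def2-SVP in the gas phase. The fragments have a reaction energy of 23.2 kcal/mol in electronic energy between the separate, relaxed molecules of the two sides at ωB97M-V/def2-TZVP//B3LYP-D3(BJ)/def2-SVP in the gas phase. The blind forecast of 6.0 kcal/mol for the reaction energy in electronic energy between the separate, relaxed molecules of the two sides at ωB97M-V/def2-TZVP//B3LYP-D3(BJ)/def2-SVP in the gas phase came out 17.2 kcal/mol too low.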